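A: The forecaster could see the structures, the bonds that change, the level, the medium and what was asked. It could see no number from the calculation, neither an energy nor a distance.

B: Then start where it started. Draw the step.

A: `COC(=O)[C:2](=[CH2:1])[CH2:3][CH2:6][C:5](C(F)(F)F)=[CH2:4]>>COC(=O)[C:2]([CH2:1][CH2:4][C:5](C(F)(F)F)=[CH2:6])=[CH2:3]`

B: What class of step is that?

A: As drawn, from left to right, this step is a Cope rearrangement. The molecules on the two sides of this step are the same, though atoms have changed places: the step is degenerate.

B: Read the drawing for me. What has to change?

A: C1-C4 forms and C3-C6 breaks. C1-C2 drops to a single bond and C2-C3 rises to a double bond. On the other side, C5-C4 drops to a single bond and C6-C5 rises to a double bond. The ester group sits on C2 and the trifluoromethyl group sits on C5.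

B: What did the forecaster make of those two groups?

A: The forecaster mistakenly reasoned that both groups would stabilize radical character at C2 and C5, when of the two only the ester appreciably stabilizes an adjacent radical. It expected that pull to tighten the transition state, so both partial bonds should be shorter than in the parent diene.

B: Would the tightening favour one of the two partial bonds?

A: The forecaster judged that an effect at C2 would fall evenly on the forming and breaking bonds. It thought the degenerate step should give a symmetric and central transition state with the two partial bonds near equal.

B: And the height of the barrier?

A: The forecaster reasoned that a boat arrangement of the six reacting carbons would carry an intrinsic penalty, and it expected the two groups to offset part of that penalty.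

B: Now the calculation. Take the forming bond. Where does it end up, and what does it look like at the saddle point?

A: Its end point is a C1-C4 distance of 1.55 Å at the product end of the path, and the optimised structure has a C1-C4 distance of 2.13 Å at the transition state. The forecast of 2.05 Å for C1-C4 is 0.08 Å shorter than the calculated value and counts as a hit.

B: And the bond that breaks?

A: The chain starts from a C3-C6 distance of 1.55 Å at the reactant end of the path, and the saddle point has a C3-C6 distance of 2.12 Å at the transition state. The forecast of 2.05 Å for C3-C6 is 0.07 Å shorter than the calculated value and counts as a hit.

B: Set the two side by side.

A: C1-C4 at the transition state, 2.13 Å, and C3-C6, 2.12 Å, are about the same.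

B: On what footing do the energies stand?

A: The level is M06-2X/def2-TZVP//B3LYP-D3(BJ)/def2-SVP in the gas phase, the energies are given in free energy (harmonic, 1 atm) and a barrier is counted from the minimum at the reactant end of the path, unless something else is named. This step's numbers are for its boat transition state. The computed step carries a 0.2 kcal/mol reaction energy in free energy (harmonic, 1 atm) between the minima at the two ends of the path at M06-2X/def2-TZVP//B3LYP-D3(BJ)/def2-SVP in the gas phase.

B: How high is the climb?

A: The calculation gives a 41.2 kcal/mol barrier in free energy (harmonic, 1 atm) above the minimum at the reactant end of the path at M06-2X/def2-TZVP//B3LYP-D3(BJ)/def2-SVP in the gas phase. The blind forecast of 40.0 kcal/mol for the barrier in free energy (harmonic, 1 atm) above the minimum at the reactant end of the path at M06-2X/def2-TZVP//B3LYP-D3(BJ)/def2-SVP in the gas phase lies 1.2 kcal/mol under the calculated value and counts as a hit.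

B: What kind of saddle point sits at the top of that climb?

A: It has a single imaginary frequency of 524i cm-1, and the path runs in one stage.

B: How far have the bonds come there?

A: Charges are IAO charges and bond orders are Wiberg bond orders in the IAO basis, at B3LYP-D3(BJ)/def2-SVP. The two bonds that form and break carry a bond order of 0.45 for C1-C4 at the transition state and a bond order of 0.46 for C3-C6. On the ester side the saddle point has a bond order of 1.41 for C1-C2 and a bond order of 1.40 for C2-C3. On the trifluoromethyl side it has a bond order of 1.42 for C5-C4 and a bond order of 1.41 for C6-C5.

B: And as a share of the whole change?

A: C1-C4 has covered 46% of the way to its product bond order, and C3-C6 has covered 53% of the way to its product bond order. On average the two forming and breaking bonds stand at 50% of their change in bond order. The calculation assigns a synchronicity of 0.93 at the transition state. The blind forecast that the transition state would be central holds: this is a central transition state.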